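`[H]/N=[CH:4]\[CH2:7][CH2:3][NH:8]N`

Let us start at the board with the bonds that have to change. N8-C4 forms. C7-C4 breaks, and C3-N8 breaks as well. C3-C7, drawn single in the reactant, rises to a double bond in the product. Written out, the step is `[H]/N=[CH:4]\[CH2:7][CH2:3][NH:8]N>>[CH2:7]=[CH2:3].[H]/N=[CH:4]\[NH:8]N`.

We read the reactant `[H]/N=[CH:4]\[CH2:7][CH2:3][NH:8]N` from left to right. The imine carbon C4 carries the methylene C7, C7 carries the methylene C3, and C3 is bound to N8, the inner nitrogen of the hydrazine end. So the chain from C4 to N8 runs over the two methylene groups. In the products these two carbons have left as `C=C`, and N8 is bound directly to C4 in `[H]/N=C\NN`. The imine nitrogen and the outer amino nitrogen keep their neighbours throughout.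

At the saddle point the reacting atoms C4, C7, C3 and N8 form a ring of four atoms. All the changes we have just named belong to this one step.

Now we need an energy scale, and we fix our convention: unless something else is named, an energy here is an electronic energy at B3LYP-D3(BJ)/def2-SVP in the gas phase, and a barrier is counted from the minimum at the reactant end of the path. The saddle point and the minima on both sides were optimised at that level, and every other level we bring in is a single point on those geometries.

What do we want to know? How high is the barrier at the level of the geometries? What do the other levels give for the same saddle point? What is the share of the dispersion term? And how do the two ends of the path compare in energy?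

We take the barriers as one row, level by level: the barrier in electronic energy above the minimum at the reactant end of the path in the gas phase, always with the saddle point and the minima on both sides as optimised at B3LYP-D3(BJ)/def2-SVP, comes to 70.5 kcal/mol at B3LYP-D3(BJ)/def2-SVP, 71.9 kcal/mol at B3LYP/def2-SVP, 72.4 kcal/mol at M06-2X/def2-TZVP and 73.3 kcal/mol at ωB97M-V/def2-TZVP.

Next the reaction energies, in the same order of levels. For the geometries' own level we write down a reaction energy in electronic energy between the minima at the two ends of the path at B3LYP-D3(BJ)/def2-SVP in the gas phase that comes to 8.6 kcal/mol. With the dispersion term left off, the calculation gives a reaction energy in electronic energy between the minima at the two ends of the path at B3LYP/def2-SVP//B3LYP-D3(BJ)/def2-SVP in the gas phase that comes to 7.7 kcal/mol. The third entry on the board is a reaction energy in electronic energy between the minima at the two ends of the path at M06-2X/def2-TZVP//B3LYP-D3(BJ)/def2-SVP in the gas phase that comes to 10.2 kcal/mol. The fourth is a reaction energy in electronic energy between the minima at the two ends of the path at ωB97M-V/def2-TZVP//B3LYP-D3(BJ)/def2-SVP in the gas phase that comes to 10.5 kcal/mol.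

Now the shifts in the barrier against the starting level. As for the dispersion term, at B3LYP-D3(BJ)/def2-SVP, in electronic energy, the D3(BJ) dispersion term lowers the barrier, counted from the minimum at the reactant end of the path, by 1.4 kcal/mol. For the next level we note that, in electronic energy in the gas phase, the change from B3LYP-D3(BJ)/def2-SVP to M06-2X/def2-TZVP//B3LYP-D3(BJ)/def2-SVP raises the barrier, counted from the minimum at the reactant end of the path, by 1.9 kcal/mol. And for the final one, in electronic energy in the gas phase, the change from B3LYP-D3(BJ)/def2-SVP to ωB97M-V/def2-TZVP//B3LYP-D3(BJ)/def2-SVP raises the barrier, counted from the minimum at the reactant end of the path, by 2.8 kcal/mol.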